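In `C[C:4]#[N+:3][CH2-:8].C1CC1[N:7]=[CH2:2]>>C[C:4]1=[N:3][CH2:8][N:7](C2CC2)[CH2:2]1`, the bonds to be made are C4-C2 and C8-N7, and none has to be broken. As drawn, from left to right, this step is a 1,3-dipolar cycloaddition of a nitrile ylide to an imine.

What does each molecule bring to these bonds? In the nitrile ylide, C4 carries a methyl group and a triple bond to N3, N3 carries the formal positive charge, and C8 is a methylene end with the formal negative charge. In the imine, C2 is a methylene end doubly bonded to N7, and N7 carries a cyclopropyl group.

What is new in the product? It holds a five-membered ring of C4, N3, C8, N7 and C2. C2-N7 drops to a single bond, and C4 keeps a carbon-nitrogen double bond to N3. C4 now bears the methyl group and C2, N7 bears the cyclopropyl group and two ring methylene carbons, and both formal charges are gone.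

Gas phase, electronic energies, barriers from the separated molecules; the geometries come from B3LYP-D3(BJ)/def2-SVP. This step's barrier is 7.4 kcal/mol at M06-2X/def2-TZVP and 7.3 kcal/mol at ωB97M-V/def2-TZVP: it moves by -0.1 kcal/mol. That move has a median of -0.4 kcal/mol in its class (30 steps computed alike) and runs from -0.7 kcal/mol to -0.1 kcal/mol in eight of ten: this step lies at the upper edge of that span. What to allow for on a next step of this class computed alike: 0.3 kcal/mol around the barrier at M06-2X/def2-TZVP with the class's median added, as in eight of ten or more of these steps. Taken as it is, this step's barrier at M06-2X/def2-TZVP misses the one at ωB97M-V/def2-TZVP by 0.1 kcal/mol; once the median is added the distance is 0.3 kcal/mol (the sum: 7.0 kcal/mol): within the allowance; here the barrier at M06-2X/def2-TZVP taken as it is lies nearer than the sum. This step is one of the 30 steps counted.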